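At the reactant end of the path, before any bond has started to change, two separate molecules are present: the alpha-oxoketene `C1CCC([C:6]([CH:3]=[C:4]=[O:9])=[O:10])C1` and the alkyne `C[C:8]#[C:2]C`. The step as drawn is `C1CCC([C:6]([CH:3]=[C:4]=[O:9])=[O:10])C1.C[C:8]#[C:2]C>>C[c:8]1[o:10][c:6](C2CCCC2)[cH:3][c:4](=[O:9])[c:2]1C`. The step drawn here, read from left to right, is a [4+2] cycloaddition of an alpha-oxoketene with an alkyne to a 4H-pyran-4-one.

Take the alpha-oxoketene atom by atom. Its ketene unit is the chain O9, C4, C3: C4 carries a double bond to O9 and a double bond to C3, and it bears no further substituent. C3 carries one hydrogen and is joined by a single bond to C6. C6 is a ketone carbon, with a double bond to O10 and a single bond to a cyclopentyl group, a saturated carbon ring of five atoms. The atoms O10, C6, C3 and C4 make up an unbroken chain, with O10 and C4 at its two ends. The alkyne offers C8 and C2, joined by a triple bond, and each of these two carbons bears one methyl group.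

Between the two ends of the path, the two molecules become one. Two bonds form: O10-C8 closes from the ketone oxygen to one alkyne carbon, and C4-C2 is a new bond from the central carbon of the ketene to the other. No bond breaks outright; the remaining changes are changes of order. O10-C6 drops to a single bond, C6-C3 rises to a double bond, C3-C4 drops to a single bond, and C8-C2 drops from a triple to a double bond. O9 remains bonded to C4 as the oxygen of the ring ketone.

Read around the product, the ring runs O10, C8, C2, C4, C3, C6 and back to O10: six atoms, of which five are carbons and one is oxygen. C8 and C2 are neighbours, and each keeps its methyl group. C6 keeps the cyclopentyl group and stands next to the ring oxygen O10, on the side away from C8. C3 keeps its hydrogen and is the one ring carbon that bears a hydrogen. C4 bears O9 and stands between C2 and C3.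

At B3LYP-D3(BJ)/def2-SVP in the gas phase: electronic energies, counted from the complex of the two partners; a bond's progress is the share made of its change in Wiberg bond order between the path's two ends. The barrier comes to 20.6 kcal/mol, the reaction energy to -54.4 kcal/mol. The saddle point has O10-C8 at 2.36 Å (bond order 0.12) and C4-C2 at 1.92 Å (bond order 0.44). 27%: so far, on the mean, the two forming bonds have come at the saddle point; over 102 steps of the class, computed alike, the median is 24%, and the middle eight tenths run from 15% to 27%: this step lies at the upper edge of that span, within a point of its end. These steps split at their median reaction energy, -58.8 kcal/mol: the more downhill half has its saddle points at a median of 21%, the other half at 26%: in this class the bonds have come less far at the saddle points of the more downhill steps; this step is of the less downhill half. Three classes computed alike, in the order of their median reaction energies, each with that median and with the median of how far the bonds have come at its saddle points: this step's own class, 102 steps: -58.8 kcal/mol, 24%; 124 steps of the kind a transfer of two hydrogens from formic acid to a carbonyl group, drawn as one step: -17.4 kcal/mol, 42%; 68 steps of the kind an ester pyrolysis (syn elimination of an acid from a carboxylic or carbonic ester): +9.2 kcal/mol, 53%. In 0 of every 100 steps of this step's class the bond that stands in O10-C8's place is further along at the saddle point than the one in C4-C2's, in 81 the other way round; in 19 the two are level or no call can be made; in this step C4-C2 is the further along. A next step of this step's class has 9 points to allow for around the class's median: eight of ten or more of its steps keep within that; less far the more downhill that next step is.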